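What can be read off the drawings before any energy is known? The five-membered ring `N#C[c:1]1[cH:2][cH:5]o[cH:3]1` carries a cyano group on C1, and the ring oxygen sits between C3 and C5. The alkene `COC(=O)[CH:7]=[CH2:6]` carries a methyl ester group on C7, while C6 is a plain methylene end. In the product `COC(=O)[C@H:7]1[C@H:3]2O[C@H:5]([CH:2]=[C:1]2C#N)[CH2:6]1` two new bonds are drawn: C5-C6 forms and C3-C7 forms. C2-C1 rises to a double bond, and C6-C7 drops to a single bond. The ring oxygen ends up as a bridge over the new six-membered carbon ring, and the ester-bearing C7 stands next to C3, the neighbour of the cyano-bearing C1. The shape at the saddle point is exo, with the ester s-cis.

How high would one put the climb from the structures alone? The forecaster reasoned that the cyano group and the ester group each pull electrons out of their own partner. It thought that neither partner could donate strongly into the other, so the barrier should lie somewhat above that of the unsubstituted ring. For the reaction energy, the forecaster argued that giving up the cyclic stabilisation of the five-membered ring should trim the gain from the two new bonds, so that the product would lie clearly but not deeply below the reactants.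

A number needs its convention stated: energies are given in electronic energy at ωB97M-V/def2-TZVP//B3LYP-D3(BJ)/def2-SVP in the gas phase, unless something else is named, and a barrier is counted from the separated molecules. For this saddle point the calculation finds a barrier in electronic energy above the separated molecules at ωB97M-V/def2-TZVP//B3LYP-D3(BJ)/def2-SVP in the gas phase that comes to 19.6 kcal/mol. On the height of the climb, the blind forecast of 23.0 kcal/mol for the barrier in electronic energy above the separated molecules at ωB97M-V/def2-TZVP//B3LYP-D3(BJ)/def2-SVP in the gas phase was 3.4 kcal/mol too high. What about the two ends of the step? The blind forecast of -13.0 kcal/mol for the reaction energy in electronic energy between the separate, relaxed molecules of the two sides at ωB97M-V/def2-TZVP//B3LYP-D3(BJ)/def2-SVP in the gas phase was 1.5 kcal/mol too high, which counts as a hit.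

From where else can the count start? The two partners form a complex, and from that zero the same saddle point shows a barrier in electronic energy above the complex of the two partners at ωB97M-V/def2-TZVP//B3LYP-D3(BJ)/def2-SVP in the gas phase that comes to 24.6 kcal/mol. How far apart do the two zeros lie at the level of the geometry itself? There, counted from the complex of the two partners the barrier in electronic energy at B3LYP-D3(BJ)/def2-SVP in the gas phase is 7.2 kcal/mol higher than counted from the separated molecules. Keep basis-set superposition in mind: with a double-zeta basis, partners that sit close use each other's basis functions, so the complex and the saddle point both come out a few kcal/mol too low relative to the separated molecules.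

What do other levels make of the same geometries? In this comparison, with the saddle point and the minima on both sides kept as optimised at B3LYP-D3(BJ)/def2-SVP, the barrier in electronic energy above the separated molecules in the gas phase comes to 16.2 kcal/mol at B3LYP-D3(BJ)/def2-SVP, 16.2 kcal/mol at M06-2X/6-31G(d), 19.9 kcal/mol at ωB97X-D/6-311+G(d,p), 18.3 kcal/mol at ωB97X-D/def2-SVP and 19.6 kcal/mol at ωB97M-V/def2-TZVP.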